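Look at the groups around the reacting atoms in this reaction: `CCOC(=O)/[CH:9]=[CH:7]\[O:5][CH2:3][C:8]#[CH:2]>>CCOC(=O)[C@H:9]([CH:2]=[C:8]=[CH2:3])[CH:7]=[O:5]`. C9 carries the ester group and is double-bonded to C7. C7 carries O5, and O5 is bonded to the methylene carbon C3. C3 is bonded to C8, which is triple-bonded to the terminal carbon C2. Which bonds must change? C9-C2 forms and O5-C3 breaks, while C7-O5 rises to a double bond, C9-C7 drops to a single bond, C3-C8 rises to a double bond and C8-C2 drops to a double bond. The step drawn here, read from left to right, is a propargyl Claisen-type [3,3]-sigmatropic rearrangement to an allene. In the calculation, the reacting atoms form a ring of six atoms at the transition state, with the ester carbonyl s-trans.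

What would the structures lead you to expect? The forecaster reasoned that the ester on C9 and O5 on C7 would give the forming C9-C2 bond a push-pull character. It expected this to lower the barrier relative to the parent without the ester. The forecaster argued that breaking a carbon-oxygen bond and making the allene would still cost something. For the overall energy, the forecaster expected a clearly downhill step, with the new carbonyl bond at C7-O5 as the gain. It expected that gain to be trimmed by lost conjugation between the ester and the former double bond. Repulsion between the two carbonyl groups should trim it further.

So how high is the barrier? Energies are given in electronic energy at ωB97M-V/def2-TZVP//B3LYP-D3(BJ)/def2-SVP in the gas phase, unless something else is named, and a barrier is counted from the reactant at its lowest located minimum. The calculation finds a barrier of 28.3 kcal/mol in electronic energy above the reactant at its lowest located minimum at ωB97M-V/def2-TZVP//B3LYP-D3(BJ)/def2-SVP in the gas phase. The blind forecast of 27.0 kcal/mol for the barrier in electronic energy above the reactant at its lowest located minimum at ωB97M-V/def2-TZVP//B3LYP-D3(BJ)/def2-SVP in the gas phase lies 1.3 kcal/mol under the calculated value and counts as a hit.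

Now walk through the kinds of energy. Next in line stands a barrier of 26.2 kcal/mol in electronic energy with zero-point energy above the reactant at its lowest located minimum at ωB97M-V/def2-TZVP//B3LYP-D3(BJ)/def2-SVP in the gas phase. Then you meet a barrier of 26.0 kcal/mol in enthalpy above the reactant at its lowest located minimum at ωB97M-V/def2-TZVP//B3LYP-D3(BJ)/def2-SVP in the gas phase. What about free energy? The harmonic treatment yields a barrier of 26.9 kcal/mol in free energy (harmonic, 1 atm) above the reactant at its lowest located minimum at ωB97M-V/def2-TZVP//B3LYP-D3(BJ)/def2-SVP in the gas phase. The treatment of the low modes gives a barrier of 26.6 kcal/mol in free energy (low modes after Grimme, 1 atm) above the reactant at its lowest located minimum at ωB97M-V/def2-TZVP//B3LYP-D3(BJ)/def2-SVP in the gas phase. The standard state fixes the concentration at which a species is counted: for a dissolved species that is the molar state, for a gas the state at atmospheric pressure. The molar state brings a barrier of 26.9 kcal/mol in free energy (harmonic, 1 M) above the reactant at its lowest located minimum at ωB97M-V/def2-TZVP//B3LYP-D3(BJ)/def2-SVP in the gas phase. With the low modes treated as before, you reach a barrier of 26.6 kcal/mol in free energy (low modes after Grimme, 1 M) above the reactant at its lowest located minimum at ωB97M-V/def2-TZVP//B3LYP-D3(BJ)/def2-SVP in the gas phase.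

From where is the count made? The path has a starting point of its own, and from it you get a barrier of 28.3 kcal/mol in electronic energy above the minimum at the reactant end of the path at ωB97M-V/def2-TZVP//B3LYP-D3(BJ)/def2-SVP in the gas phase.

Where does the step lead? The step has a -21.9 kcal/mol reaction energy in electronic energy between the minima at the two ends of the path at ωB97M-V/def2-TZVP//B3LYP-D3(BJ)/def2-SVP in the gas phase. It also has a -21.1 kcal/mol reaction energy in electronic energy between the minima at the two ends of the path at B3LYP-D3(BJ)/def2-SVP in the gas phase. Its two sides show a -23.2 kcal/mol reaction energy in electronic energy between the separate, relaxed molecules of the two sides at ωB97M-V/def2-TZVP//B3LYP-D3(BJ)/def2-SVP in the gas phase. The blind forecast of -14.0 kcal/mol for the reaction energy in electronic energy between the separate, relaxed molecules of the two sides at ωB97M-V/def2-TZVP//B3LYP-D3(BJ)/def2-SVP in the gas phase lies 9.2 kcal/mol over the calculated value.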